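`N#CC[N:3]=[N+:6]=[N-:8].CN(C)[CH:4]=[CH2:2]`

How far, and which way, is the reaction energy of this step between an azide and an alkene corrected?

Start with the ring of atoms in which the bonds change: five atoms, N3, N6 and N8 of the azide with C2 and C4 of the alkene, in `N#CC[N:3]=[N+:6]=[N-:8].CN(C)[CH:4]=[CH2:2]>>CN(C)[C@H:4]1[N:8]=[N:6][N:3](CC#N)[CH2:2]1`. As drawn, from left to right, this step is a 1,3-dipolar cycloaddition of an azide to an alkene.

On the left stand two molecules. The azide is a chain of three nitrogen atoms, drawn with a positive formal charge on the middle atom N6 and a negative one on the terminal atom N8. At its other end, N3 carries a cyanomethyl group. The alkene has its double bond between C4 and C2: C4 carries a dimethylamino group and one hydrogen, and C2 is a methylene end.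

On the right stands one molecule, a five-membered ring with no formal charge on any atom. Two bonds are new there. N3-C2 forms between the substituted nitrogen and the methylene end, and N8-C4 forms between the negatively charged nitrogen and the carbon that bears the dimethylamino group. C2-C4 drops to a single bond, and N3-N6 drops to a single bond. C4 is a stereocentre in the product, drawn with one configuration.

The two reaction energies told here are taken between the separate, relaxed molecules of the two sides, as the product side's energy less the reactant side's; throughout this class two molecules become one; geometries, harmonic frequencies and energies are all computed at B3LYP-D3(BJ)/def2-SVP in the gas phase. This step's reaction energy is -27.4 kcal/mol in electronic energy and -23.1 kcal/mol with zero-point energy: a correction of +4.3 kcal/mol. The correction is a change in zero-point energy, the energy that every vibration keeps even at absolute zero: where two molecules join, part of their translation and rotation turns into new vibrations, which add to the product side's zero-point energy. Whatever the class, over 22,029 computed steps in which two molecules become one, the largest with 28 non-hydrogen atoms, the corrections have their median at +4.5 kcal/mol; +3.4 kcal/mol to +5.6 kcal/mol holds four in five; for a step whose class is not counted, that gives: electronic reaction energy plus 4.5 kcal/mol, margin 1.1 kcal/mol. That margin comes from the classes counted, most of them cycloadditions, and holds less often outside them. Within the class, over 636 counted steps, the correction has its median at +4.0 kcal/mol; +3.6 kcal/mol to +4.5 kcal/mol holds four of five; this step lies inside that range. The finer rule puts the reaction energy with zero-point energy of a further step of the class at its electronic reaction energy plus 4.0 kcal/mol, margin 0.5 kcal/mol, as far as that range reaches from the median; a margin here is on the correction alone, not on the reaction energy's own accuracy. This step by the coarser rule: -22.9 kcal/mol, against -23.1 kcal/mol from the calculation, a gap of 0.2 kcal/mol, inside that rule's margin of 1.1 kcal/mol. By the class's median, -27.4 kcal/mol plus 4.0 kcal/mol, the estimate for this step is -23.4 kcal/mol: a gap of 0.3 kcal/mol to the computed -23.1 kcal/mol, inside the class's margin of 0.5 kcal/mol; the nearer estimate is the coarser one.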